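`O=C(c1cccc([C:6]#[N+:4][S-:9])c1)C(F)(F)F.Br[C:5]#[CH:3]`

On the nitrile sulfide side, C6 carries a phenyl ring, and that ring holds a trifluoroacetyl group meta to C6. C6 is triple-bonded to N4, which bears the formal positive charge, and N4 is joined to S9, the terminal atom, which bears the formal negative charge. The three atoms C6, N4 and S9 stand in a row and make up the reacting chain of this partner, with the aryl group on one end and no substituent on the other. On the other side stands bromoacetylene, a two-carbon alkyne: C5 bears the bromine, C3 bears the hydrogen, and a triple bond joins them. The reaction as drawn is `O=C(c1cccc([C:6]#[N+:4][S-:9])c1)C(F)(F)F.Br[C:5]#[CH:3]>>O=C(c1cccc(-[c:6]2[n:4][s:9][c:5](Br)[cH:3]2)c1)C(F)(F)F`.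

Reading the labels across the arrow gives the new connections. C6 bonds to C3 and S9 bonds to C5, so the two ends of the chain are tied to the two ends of the alkyne. The drawing fixes the orientation: the carbon with the hydrogen goes to the aryl-bearing C6, and the carbon with the bromine goes to the sulfur. Two bonds form and none breaks, and every atom of both reactants reappears in the product. The product, `O=C(c1cccc(-c2cc(Br)sn2)c1)C(F)(F)F`, is an isothiazole: a five-membered ring in which sulfur and nitrogen stand side by side. Around that ring, the bromine sits on the carbon next to sulfur, the aryl group sits on the carbon next to nitrogen, and the one ring hydrogen sits on the carbon between those two. The trifluoroacetyl group is drawn alike on both sides of the arrow, and the phenyl ring that carries it keeps its meta substitution.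

No structure was relaxed in a solvent: each number there rests on single points at the gas-phase geometries and is set against the gas phase; energies are electronic, at B3LYP-D3(BJ)/def2-SVP, the barrier counted from the complex of the two partners; 0.5 kcal/mol or less counts as about the same. For this step the calculation finds a barrier of 13.7 kcal/mol in the gas phase. The conductor-like model raises the barrier by 1.3 kcal/mol in acetonitrile and raises it by 0.7 kcal/mol in toluene. SMD raises the barrier by 0.7 kcal/mol in acetonitrile and raises it by 0.4 kcal/mol in toluene: the second counts as about the same as in the gas phase. The two continuum models part most for acetonitrile: SMD gives a barrier 0.6 kcal/mol lower than the conductor-like model. The charges are IAO charges. The labelled atoms are C6, N4 and S9 of the nitrile sulfide chain and C5 and C3 of the alkyne: C6-C3 and S9-C5 form, while C6-N4 and C3-C5, drawn as triple bonds in the reactants, become bonds of the new ring. At the transition state the labelled atoms bear about as much charge, signs aside, as at the reactant end of the path. Of every 100 steps computed alike whose labelled atoms bear about as much charge, signs aside, at the transition state, acetonitrile in the conductor-like model lowers the barrier in 46, leaves it about the same in 36 and raises it in 18: this step is one of the 18 with the higher barrier; in SMD acetonitrile raises this step's barrier.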